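`FC(F)(F)[C:3](=[CH2:9])[CH-:2][N+:7]#[C:8]C1CC1`

Two groups flank the reacting atoms. C3 carries the trifluoromethyl group and is doubly bonded to C9, a terminal methylene carbon with two hydrogens; C8 carries a cyclopropyl ring and is triply bonded to N7. Between C3 and N7 stands C2, a carbon with one hydrogen and a formal negative charge, while N7 bears the formal positive charge. The open chain runs C9, C3, C2, N7, C8, with a reacting carbon at each of its two ends. The step as drawn is `FC(F)(F)[C:3](=[CH2:9])[CH-:2][N+:7]#[C:8]C1CC1>>FC(F)(F)[C:3]1=[CH:2][N:7]=[C:8](C2CC2)[CH2:9]1`. The step drawn here, read from left to right, is a 1,5-electrocyclisation of a C-vinyl nitrile ylide.

Read from the two structures, one new bond appears: C8-C9 forms and joins the two ends of the chain. The product carries a new ring of five atoms, four of them carbon and one nitrogen. In the drawing, C2-C3 rises to a double bond, C3-C9 drops to a single bond, and the triple bond C8-N7 becomes a double bond. Both formal charges are gone from the product. In the product N7 has two bonded neighbours, C2 and C8, and C9 is a ring methylene between C3 and C8. The trifluoromethyl group stays on C3 and the cyclopropyl ring stays on C8, and none of the bonds inside these two groups stands among those that change. No hydrogen moves from one atom to another.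

For the numbers along the path, unless the sentence names something else, read every energy as electronic energy at B3LYP-D3(BJ)/def2-SVP in the gas phase and every barrier as measured from the minimum at the reactant end of the path. Likewise, the bond orders are of Wiberg's kind, in the IAO basis. The bond to read along the path is C8-C9, the one that closes the ring. The point at 2% of the stretch of the path in which the bonds change has an electronic energy at B3LYP-D3(BJ)/def2-SVP in the gas phase of 8.6 kcal/mol above the minimum at the reactant end of the path, with 2.81 Å for C8-C9 (bond order 0.15).

Where does the transition state lie? The transition state is reached at 33% of the stretch of the path in which the bonds change. How high does the energy stand there? The calculation gives a barrier of 11.8 kcal/mol in electronic energy above the minimum at the reactant end of the path at B3LYP-D3(BJ)/def2-SVP in the gas phase. Beside it stands a barrier of 9.1 kcal/mol in electronic energy above the minimum at the reactant end of the path at ωB97M-V/def2-TZVP//B3LYP-D3(BJ)/def2-SVP in the gas phase. How far has the bond change come at that transition state? Judged by how far the bond change has come at the transition state, 25% (under 40% early, over 60% late), the transition state is early; the per cent of the stretch says where it lies on the way, which is another measure.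

At which point of the stretch has C8-C9 gone through the middle of its change? C8-C9 reaches half of its change at 52% of the stretch of the path in which the bonds change. C8 and C9 are again the atoms to read at the next point. The point at 50% of the stretch of the path in which the bonds change has an electronic energy at B3LYP-D3(BJ)/def2-SVP in the gas phase of 8.6 kcal/mol above the minimum at the reactant end of the path, with 2.24 Å for C8-C9 (bond order 0.54). The path goes on beyond the point at 50% of that stretch: the energy there is still 51.5 kcal/mol above the minimum at the product end of the path. The calculation finds a reaction energy of -42.9 kcal/mol in electronic energy between the minima at the two ends of the path at B3LYP-D3(BJ)/def2-SVP in the gas phase. This step's reaction energy is better taken from ωB97M-V/def2-TZVP, which on the same geometries gives -51.5 kcal/mol.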